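`COC(OC)[C@@:3]1(C)[CH2:9][O:5][C:8]1=O>>COC(OC)[C:3](C)=[CH2:9].O=[C:8]=[O:5]`

`C[C@@:3]1(C(F)(F)F)[CH2:9][O:5][C:8]1=O>>C[C:3](C(F)(F)F)=[CH2:9].O=[C:8]=[O:5]`

The two reactions shown share their class: either one, taken from left to right as drawn, is a loss of carbon dioxide from a beta-lactone ([2+2] cycloreversion to an alkene).

The single change between the two structures is the group on C3: the dimethoxymethyl member bears a dimethoxymethyl group there, the trifluoromethyl member a trifluoromethyl group. On the left-hand side of each reaction stands one molecule, a beta-lactone whose ring has four members. That ring runs from C3 to C9, from C9 to O5, from O5 to C8 and from C8 back to C3, and C8 also bears a carbonyl oxygen. On the right-hand side stand two molecules, an alkene and carbon dioxide. In both reactions the C3-C8 bond breaks and the C9-O5 bond breaks. The C3-C9 bond, single on the left-hand side, rises to a double bond in the alkene. The O5-C8 bond, also single on the left-hand side, rises to a double bond in carbon dioxide, whose carbon is C8. In each member the changed group sits directly on C3, an atom whose bonds change, on both sides of the reaction. On the left-hand side C3 is a ring carbon bonded to C8 and C9; on the right-hand side C3 is the alkene carbon at the other end of the double bond from C9.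

For both members the reaction energy is taken between the separate, relaxed molecules of the two sides, right-hand side less left-hand side; the level B3LYP-D3(BJ)/def2-SVP and the gas phase are common to the four reaction energies; lower means further towards the negative; at 1.0 kcal/mol or less apart, two reaction energies are too close to call; the four numbers rest on the structures optimised at B3LYP-D3(BJ)/def2-SVP, on which the harmonic frequencies are computed at the same level; the conditions behind a free energy are an ideal gas at 1 atm for each molecule, and 298.15 K; two product molecules have more free motion than the one reactant had, and only the free energy counts that gain of entropy. The dimethoxymethyl member has a reaction energy of -9.6 kcal/mol in electronic energy, the trifluoromethyl member one of -12.4 kcal/mol: the trifluoromethyl member is lower in reaction energy by 2.8 kcal/mol. For the reaction energy in free energy the calculation returns -23.8 kcal/mol for the dimethoxymethyl member and -26.6 kcal/mol for the trifluoromethyl member: a difference of 2.8 kcal/mol, and the trifluoromethyl member lies lower. Run the trifluoromethyl member's reaction forwards and the dimethoxymethyl member's backwards, on paper: the energy of that exchange is the trifluoromethyl member's reaction energy less the dimethoxymethyl member's. On going from electronic energy to free energy the reaction energy of the dimethoxymethyl member shifts by -14.2 kcal/mol, the one of the trifluoromethyl member by -14.2 kcal/mol: the difference stays at -2.8 kcal/mol, the same to the tenth. For 196 counted pairs from 106 reactions of the class, signs aside, the median is 13.7 kcal/mol for a reaction energy's shift and 0.4 kcal/mol for a difference's change, and 0.7 kcal/mol bounds the change in eight pairs out of ten; ranking is possible in electronic energy for 140 pairs: in free energy the ranking comes out the same in 133, opposite in none, too close to call in 7; this pair was itself counted for the class. If a further pair from the class is to be judged, the difference in electronic energy is kept as the estimate in free energy, with 0.7 kcal/mol either way covering eight cases out of ten; of the 140 ranked pairs the ranking survives in 133; single reaction energies are shifted at least twice as much, 13.7 kcal/mol against 0.4 kcal/mol in the median; what is measured is the change of the kind of energy, not the error of the harmonic treatment. The rule holds exactly here: the difference is the same to the tenth at both settings; in electronic energy as in free energy, the lower reaction energy belongs to the trifluoromethyl member.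

How often such an estimate holds was counted on some computed cases of the class; for further cases it may hold less often.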